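On seeing `[H]/N=[C:5](/O)[C:7](=[C:4](N)N)[NH2:3]` beside `[H]/N=[C:5](/O)[C:4](N)(N)[C-:7]=[NH2+:3]`, the forecaster thought of a shift of a carbon substituent from one alkene carbon to its neighbour. C5 bears the hydroxyl group and the imine nitrogen. In the reactant C5 is bonded to C7, and in the product it is bonded to C4. So C5-C4 forms and C5-C7 breaks, and the three carbons C5, C7 and C4 make up a ring of three atoms at the saddle point.

How costly would that be? The forecaster reasoned that the three amino groups and the group on C5 stabilise the reactant through the double bond. It reasoned that the product, drawn with a negative formal charge on C7 next to a positive N3, would give up this stabilisation. The forecaster concluded that the product should lie well above the reactant and that the barrier should exceed that of ordinary rearrangements. The amino group on C7 was thought to make the charge on C7 tolerable, and the forecaster expected from it some relief that would still leave the step hard.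

Where on the path would the saddle point lie? The forecaster argued that a product so high in energy should shape the transition state in its own image. It expected C5 to bridge C7 and C4, with the new bond to C4 already fairly short and the old bond to C7 considerably stretched.

What does the geometry of the saddle point look like? The calculation gives C5-C4 at 1.84 Å and C5-C7 at 1.91 Å at the transition state. For reference, the calculation gives C5-C7 measuring 1.46 Å at the reactant end of the path and C5-C4 measuring 1.54 Å at the product end of the path. The vibration along the path has a single imaginary frequency of 534i cm-1, and the path runs in one stage.

How far have the bonds changed there? A word on terms: by bond order is meant the Wiberg bond order in the IAO basis, by charge the IAO charge, at B3LYP-D3(BJ)/def2-SVP. The calculation finds a bond order of 0.50 for C5-C4 at the transition state and a bond order of 0.42 for C5-C7. According to the calculation, the two forming and breaking bonds have made 59% of their change in bond order on average.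

How high is the climb? On conventions: what follows is electronic energy at ωB97M-V/def2-TZVP on geometries from B3LYP-D3(BJ)/def2-SVP in the gas phase wherever nothing else is named, with each barrier counted from the minimum at the reactant end of the path. The calculation gives a barrier of 68.4 kcal/mol in electronic energy above the minimum at the reactant end of the path at ωB97M-V/def2-TZVP//B3LYP-D3(BJ)/def2-SVP in the gas phase. For the whole step it gives a reaction energy of 43.7 kcal/mol in electronic energy between the minima at the two ends of the path at ωB97M-V/def2-TZVP//B3LYP-D3(BJ)/def2-SVP in the gas phase.

Now the guesses, one at a time. On the barrier: the blind forecast of 58.0 kcal/mol for the barrier in electronic energy above the minimum at the reactant end of the path at ωB97M-V/def2-TZVP//B3LYP-D3(BJ)/def2-SVP in the gas phase came out 10.4 kcal/mol too low. On the place of the saddle point along the path: the blind forecast that the transition state would be late does not hold: this is a central transition state. On the bond to C4: the blind forecast of 1.90 Å for C5-C4 at the transition state came out 0.06 Å too long, which counts as a hit. On the bond to C7: the forecast of 2.05 Å for C5-C7 came out 0.14 Å too long, which counts as a hit.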